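Let us look at what sits around the reacting atoms in `FC(F)[CH2:4][OH:1].COc1ccccc1[C:5](C(F)(F)F)=[O:7]>>FC(F)[CH:4]=[O:1].COc1ccccc1[C@H:5](C(F)(F)F)[OH:7]`. On the left, C4 carries the hydroxyl oxygen O1, two hydrogens and a difluoromethyl group. Also on the left, C5 carries the carbonyl oxygen O7, a trifluoromethyl group and an ortho-methoxyphenyl ring. The step drawn here, read from left to right, is an uncatalysed transfer of two hydrogens from an alcohol to a carbonyl group. As drawn, H4-C4 and O1-H1 break, H4-C5 and H1-O7 form, C4-O1 rises to a double bond, and C5-O7 drops to a single bond.

What might we read from these structures alone? The forecaster reasoned that a hydride and a proton would be in flight at once, with no metal or base to organise them. The trifluoromethyl group should make C5 an eager hydride acceptor, which should lower the barrier. The difluoromethyl group next to C4 should make the hydride harder to release. The forecaster judged the barrier from these opposing pulls.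

The forecaster reasoned that reducing a ketone at the expense of a primary alcohol would normally cost energy. It reasoned that the trifluoromethyl group would strongly destabilise the ketone carbonyl, and that the difluoromethyl group would only moderately destabilise the aldehyde. It concluded that the step would run downhill.

Now we want a figure for the height of the climb. Unless something else is named, an energy here is an electronic energy at ωB97M-V/def2-TZVP on geometries from B3LYP-D3(BJ)/def2-SVP in the gas phase and a barrier is counted from the separated molecules. The calculation finds a 29.2 kcal/mol barrier at ωB97M-V/def2-TZVP//B3LYP-D3(BJ)/def2-SVP in the gas phase, in electronic energy, above the separated molecules. The blind forecast of 40.0 kcal/mol for the barrier in electronic energy above the separated molecules at ωB97M-V/def2-TZVP//B3LYP-D3(BJ)/def2-SVP in the gas phase was 10.8 kcal/mol too high.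

From this bare electronic energy, we go through the other kinds in turn. Zero-point energy comes first, and we write a 25.5 kcal/mol barrier at ωB97M-V/def2-TZVP//B3LYP-D3(BJ)/def2-SVP in the gas phase, in electronic energy with zero-point energy, above the separated molecules. Enthalpy comes next, with a 25.0 kcal/mol barrier at ωB97M-V/def2-TZVP//B3LYP-D3(BJ)/def2-SVP in the gas phase, in enthalpy, above the separated molecules. For free energy, we arrive at a 38.5 kcal/mol barrier at ωB97M-V/def2-TZVP//B3LYP-D3(BJ)/def2-SVP in the gas phase, in free energy (harmonic, 1 atm), above the separated molecules.

Then we turn to the low modes. Grimme's treatment places each vibration's entropy between that of a harmonic oscillator and that of a free rotor, the softer vibrations lying closer to the rotor, while zero-point energy and enthalpy stay harmonic. With that treatment, we reach a 39.6 kcal/mol barrier at ωB97M-V/def2-TZVP//B3LYP-D3(BJ)/def2-SVP in the gas phase, in free energy (low modes after Grimme, 1 atm), above the separated molecules.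

The standard state is the remaining thing to change, and we write a 36.6 kcal/mol barrier at ωB97M-V/def2-TZVP//B3LYP-D3(BJ)/def2-SVP in the gas phase, in free energy (harmonic, 1 M), above the separated molecules. Beside it stands a 37.7 kcal/mol barrier at ωB97M-V/def2-TZVP//B3LYP-D3(BJ)/def2-SVP in the gas phase, in free energy (low modes after Grimme, 1 M), above the separated molecules.

Where does the step lead? We get a 3.6 kcal/mol reaction energy at ωB97M-V/def2-TZVP//B3LYP-D3(BJ)/def2-SVP in the gas phase, in electronic energy, between the minima at the two ends of the path. We also write a 3.4 kcal/mol reaction energy at B3LYP-D3(BJ)/def2-SVP in the gas phase, in electronic energy, between the minima at the two ends of the path. We then find a 1.5 kcal/mol reaction energy at ωB97M-V/def2-TZVP//B3LYP-D3(BJ)/def2-SVP in the gas phase, in electronic energy, between the separate, relaxed molecules of the two sides. The blind forecast of -4.0 kcal/mol for the reaction energy in electronic energy between the separate, relaxed molecules of the two sides at ωB97M-V/def2-TZVP//B3LYP-D3(BJ)/def2-SVP in the gas phase was 5.5 kcal/mol too low.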